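The forecaster could see the structures, the list of bonds that change, the level and the medium, and it could see none of the numbers of the calculation. The reaction as drawn is `C[CH:1]=[CH2:9].CC(O)(O)[CH2:5][CH3:4]>>C[CH2:1][CH3:9].CC(O)(O)[CH:5]=[CH2:4]`. Partner A is `[CH3:4][CH2:5]C(C)(O)O`, which bears H4, C4, C5 and H5, and partner B is `[CH2:9]=[CH:1]C`, which bears C1 and C9. Reading the drawing as a bench chemist would, H5 leaves C5 and H4 leaves C4, and both hydrogens end up on the alkene of partner B. So C5-H5 and C4-H4 break, while C1-H5 and C9-H4 form. C5-C4 rises to a double bond and C1-C9 drops to a single bond. The reacting atoms form a ring of six atoms at the transition state, running C5, H5, C1, C9, H4, C4. The carbon next to C5 bears two hydroxyl groups and a methyl group, and C1 bears a methyl group.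

The forecaster reasoned that two strong carbon-hydrogen bonds must be stretched at once while the new ones are only partly formed. It judged that neither lone pairs nor polarity would do much to help, and it put a figure on the barrier from that. The forecaster reasoned that one alkene and one alkane are simply traded for another alkene and another alkane. It expected reactant and product to lie close in energy, and it expected a central transition state for that reason. The forecaster thought that the oxygen atoms of the hydroxyl groups would make C5-H5 easier to loosen than C4-H4. It expected C5-H5 to be the longer of the two breaking bonds at the transition state.

Now to the calculation, and to the height of the climb. What follows is electronic energy at ωB97M-V/def2-TZVP on geometries from B3LYP-D3(BJ)/def2-SVP in the gas phase wherever nothing else is named, with each barrier counted from the complex of the two partners. On the geometries optimised at B3LYP-D3(BJ)/def2-SVP, the saddle point's and those of the minima on both sides, the barrier in electronic energy above the complex of the two partners in the gas phase comes to 46.9 kcal/mol at B3LYP-D3(BJ)/def2-SVP, 53.1 kcal/mol at M06-2X/def2-TZVP and 54.2 kcal/mol at ωB97M-V/def2-TZVP. The blind forecast of 60.0 kcal/mol for the barrier in electronic energy above the complex of the two partners at ωB97M-V/def2-TZVP//B3LYP-D3(BJ)/def2-SVP in the gas phase came out 5.8 kcal/mol too high.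

The saddle point has a single imaginary frequency of 1730i cm-1, and the path runs in one stage. For the step as a whole the calculation has a 2.3 kcal/mol reaction energy in electronic energy between the minima at the two ends of the path at ωB97M-V/def2-TZVP//B3LYP-D3(BJ)/def2-SVP in the gas phase. What does it cost to bend each partner into its shape at the saddle point? The electronic distortion energy of partner A at B3LYP-D3(BJ)/def2-SVP in the gas phase, 52.0 kcal/mol, is larger than that of partner B, 18.1 kcal/mol. Next comes an electronic interaction energy of -29.1 kcal/mol between the two distorted partners at the transition state at B3LYP-D3(BJ)/def2-SVP in the gas phase. On the orbital side, the gap from the HOMO of partner B to the LUMO of partner A at B3LYP-D3(BJ)/def2-SVP, 8.2 eV, is larger than the gap from the HOMO of partner A to the LUMO of partner B at B3LYP-D3(BJ)/def2-SVP, 7.9 eV.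

Take the bond that H5 leaves. The path starts with a C5-H5 distance of 1.10 Å at the reactant end of the path and reaches a C5-H5 distance of 1.36 Å at the transition state. The forecast of 1.42 Å for C5-H5 came out 0.06 Å too long, which counts as a hit. The bond that H4 leaves goes from a C4-H4 distance of 1.10 Å at the reactant end of the path to a C4-H4 distance of 1.40 Å at the transition state. The forecast of 1.37 Å for C4-H4 came out 0.03 Å too short, which counts as a hit. Side by side, C5-H5 at the transition state, 1.36 Å, is shorter than C4-H4, 1.40 Å.

The new bonds on partner B show a C1-H5 distance of 1.40 Å at the transition state and a C9-H4 distance of 1.35 Å. Their end values are a C1-H5 distance of 1.11 Å at the product end of the path and a C9-H4 distance of 1.10 Å.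

That leaves the question of how far each bond has come at the top of the climb. By bond order is meant the Wiberg bond order in the IAO basis, by charge the IAO charge, at B3LYP-D3(BJ)/def2-SVP. C1-H5 has made 48% of its change in bond order at the transition state, and C9-H4 has made 53% of its change in bond order. C5-H5 has made 49% of its change in bond order, and C4-H4 has made 53% of its change in bond order. The two carbon-carbon bonds show a C5-C4 bond order of 1.33 and a C1-C9 bond order of 1.33. The whole set of changes comes with a synchronicity of 0.97 at the transition state. On average the four forming and breaking bonds stand at 50% of their change in bond order at the transition state. The blind forecast that the transition state would be central holds: the transition state is central.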